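`Cl/[CH:2]=[CH:9]/[CH:1]=[CH2:5].N#C[C:4]#[CH:7]`

We begin where the forecaster began, at the cyano group on C4 in the step we have drawn on the board: `Cl/[CH:2]=[CH:9]/[CH:1]=[CH2:5].N#C[C:4]#[CH:7]>>N#C[C:4]1=[CH:7][C@H:2](Cl)[CH:9]=[CH:1][CH2:5]1`. The step drawn here, read from left to right, is a Diels-Alder reaction with an alkyne as the dienophile. Partner A is `[CH2:5]=[CH:1]/[CH:9]=[CH:2]/Cl`, which bears C1, C2, C5 and C9, and partner B is `[CH:7]#[C:4]C#N`, which bears C4 and C7.

Let us read the drawing slowly before anything else. C2 carries the chlorine and C5 is the methylene end of partner A, with C9 and C1 between them. C4 carries the cyano group and C7 carries a hydrogen. Two bonds form, C5-C4 and C2-C7, and the product is a ring of six atoms with the cyano group on a ring double bond and the chlorine on C2. On the same drawing C1-C9 rises to a double bond, C5-C1 and C9-C2 drop to single bonds, and C4-C7 is drawn triple on the left and double on the right.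

The forecaster reasoned that the cyano group would draw electron density out of the alkyne and make it a good acceptor for the filled orbital of the diene. It argued that alkynes should still react less readily than alkenes with the same activation. The forecaster reasoned as well that the diene would have to adopt its s-cis conformation at a small cost. It expected the loss of entropy on bringing two molecules together to add heavily to the free energy of activation. The forecaster concluded that these costs would set its barrier.

For the geometry, the forecaster pictured the largest diene coefficient at C2 pairing with the largest dienophile coefficient at C7. It expected C2-C7 to be the shorter forming bond and C5-C4 the longer. It judged that the saddle point would be early with both forming bonds still long.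

Those expectations stay on the board, and now we turn to the calculation. The saddle point has a single imaginary frequency of 478i cm-1, and along the path the bonds change in one stage.

We start at the end of partner A that has no chlorine. Along this new bond, the product end of the path has a C5-C4 distance of 1.51 Å at the product end of the path, and the optimised saddle point has a C5-C4 distance of 2.41 Å at the transition state. The forecast of 2.42 Å for C5-C4 was 0.01 Å too long, which counts as a hit.

Next we move to the chlorine-bearing end. Here the product end of the path has a C2-C7 distance of 1.49 Å at the product end of the path, and the saddle point has a C2-C7 distance of 2.16 Å at the transition state. The forecast of 2.22 Å for C2-C7 was 0.06 Å too long, which counts as a hit.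

How far have the bonds come at this point on the path? Here by bond order is meant the Wiberg bond order in the IAO basis, by charge the IAO charge, at B3LYP-D3(BJ)/def2-SVP. The two forming bonds stand at a C5-C4 bond order of 0.23 at the transition state and a C2-C7 bond order of 0.35. Within partner A the same structure has a C1-C9 bond order of 1.33, a C5-C1 bond order of 1.60 and a C9-C2 bond order of 1.48. Partner B has a C4-C7 bond order of 2.39. C5-C4 has made 23% of its change in bond order, and C2-C7 has made 33% of its change in bond order. The two forming bonds have made 28% of their change in bond order on average. The blind forecast that the transition state would be early holds: the saddle point is early.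

Now we come to the energies. Here the level is ωB97X-D/def2-SVP//B3LYP-D3(BJ)/def2-SVP in the gas phase, energies are told in free energy (low modes after Grimme, 1 atm) and a barrier is measured from the separated molecules, save where something else is named. We ask what each partner pays to reach its shape at the saddle point. The electronic distortion energy of partner B at B3LYP-D3(BJ)/def2-SVP in the gas phase, 11.4 kcal/mol, is smaller than that of partner A, 16.0 kcal/mol. Next we bring the two distorted partners back into contact. The 16.0 kcal/mol of electronic energy to distort partner A, the 11.4 kcal/mol of electronic energy to distort partner B and the electronic interaction energy of -13.5 kcal/mol between them add up to the barrier of 13.9 kcal/mol in electronic energy above the separated molecules at B3LYP-D3(BJ)/def2-SVP in the gas phase. Across the whole step we have a reaction energy of -56.1 kcal/mol between the separate, relaxed molecules of the two sides, in free energy (low modes after Grimme, 1 atm) at ωB97X-D/def2-SVP//B3LYP-D3(BJ)/def2-SVP in the gas phase. Last comes the height of the saddle point, where the calculation arrives at a barrier that comes to 30.8 kcal/mol above the separated molecules, in free energy (low modes after Grimme, 1 atm) at ωB97X-D/def2-SVP//B3LYP-D3(BJ)/def2-SVP in the gas phase. The blind forecast of 33.0 kcal/mol for the barrier in free energy (low modes after Grimme, 1 atm) above the separated molecules at ωB97X-D/def2-SVP//B3LYP-D3(BJ)/def2-SVP in the gas phase was 2.2 kcal/mol too high. ωB97X-D/def2-SVP puts this step's reaction energy too low: on the same geometries ωB97M-V/def2-TZVP gives -50.1 kcal/mol in free energy.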